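Which bonds change when these two ketenes combine in `O=[C:3]=[CH:5]Cl.CC[C:2](C)=[C:9]=O>>CC[C@@:2]1(C)[C:3](=O)[C@H:5](Cl)[C:9]1=O`?

Start with what is drawn at the reacting atoms. In `O=[C:3]=[CH:5]Cl`, C5 carries a chlorine and a hydrogen and is doubly bonded to the ketene carbon C3. In `CC[C:2](C)=[C:9]=O`, C2 carries a methyl group and an ethyl group and is doubly bonded to the ketene carbon C9. As drawn, from left to right, this step is a [2+2] cycloaddition of two ketenes to a cyclobutane-1,3-dione.

Two bonds form, and each links a carbon of one ketene to a carbon of the other. C5-C9 closes between the carbon with the chlorine and the ketene carbon of the second molecule. C3-C2 closes between the ketene carbon of the first molecule and the carbon with the two alkyl groups. C5-C3 drops to a single bond, and C2-C9 drops to a single bond. The product `CC[C@@:2]1(C)[C:3](=O)[C@H:5](Cl)[C:9]1=O` has a four-membered carbon ring, in which C3 and C9 stand opposite each other as the two carbonyl carbons. Its configuration is specified at C2 and at C5.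

The barriers told here are electronic energies, all at B3LYP-D3(BJ)/def2-SVP; the structures are the gas-phase ones throughout, and a solvent model is laid on them in single-point calculations; each barrier stands above the separated molecules. The barrier of this step is 17.9 kcal/mol in the gas phase, 15.9 kcal/mol in a conductor-like polarizable continuum model of toluene; that makes a shift of -2.0 kcal/mol. Looking at all 51 counted steps of this class, the median shift of the barrier is -2.5 kcal/mol; eight of ten lie between -3.5 kcal/mol and -1.7 kcal/mol; this step, itself counted, lies within that span. With a further step of the class in view, take 2.5 kcal/mol off the value in the gas phase, and the result estimates that step's barrier in the conductor-like model of toluene, the margin being 1.0 kcal/mol, the farthest that the span runs from its median; such a margin leaves the continuum model's own error aside. Worked through for this step, 17.9 kcal/mol less 2.5 kcal/mol equals 15.4 kcal/mol, and the calculation in the conductor-like model of toluene has 15.9 kcal/mol, a distance of 0.5 kcal/mol, inside the margin; without the 2.5 kcal/mol of the rule the gap is 2.0 kcal/mol.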